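`Br[C:5]([CH:8]=[CH2:7])=[CH2:4].C1CC1[CH:1]=[O:2]`

Bromine sits on C5, an inner carbon of the chain in `Br[C:5]([CH:8]=[CH2:7])=[CH2:4]`. C5 also carries the methylene end C4, and its neighbour C8 bears one hydrogen and the second methylene end C7. This four-carbon chain holds two carbon-carbon double bonds, one between C4 and C5 and the other between C8 and C7, linked by the single bond between C5 and C8. Neither C4 nor C7 carries a substituent. The other molecule, `C1CC1[CH:1]=[O:2]`, is an aldehyde: its carbonyl carbon C1 carries one hydrogen and a cyclopropyl group, and its oxygen O2 carries no further group. The cyclopropyl group therefore stands directly on a reacting atom, and the bromine stands on the inner carbon next to C4.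

The two molecules join at both ends of the chain, and two bonds form. C4-C1 forms as a new carbon-carbon bond, and C7-O2 forms as a new carbon-oxygen bond. In the same step, C1-O2 drops to a single bond, C4-C5 drops to a single bond, C8-C7 drops to a single bond, and C5-C8 rises to a double bond. At the transition state, C4, C5, C8, C7, O2 and C1 make up a ring of six atoms, and the approach is exo.

The product, `Br[C:5]1=[CH:8][CH2:7][O:2][C@@H:1](C2CC2)[CH2:4]1`, is a six-membered ring with one oxygen atom and one carbon-carbon double bond. Bromine remains on C5, a ring carbon of that double bond, and C8 is the other carbon of it, with its one hydrogen. C7 is a ring methylene group bonded to O2, and C4 is a ring methylene group between C5 and C1. The cyclopropyl group remains on C1, next to the ring oxygen O2. The cyclopropyl group itself keeps its three-membered ring. C1 now carries four different groups and is drawn as a single configuration.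

54 reactions that we have computed ourselves make up a card of this reaction's class: each, as drawn, a hetero-Diels-Alder reaction of a diene with a heterodienophile, each with a path that joins its two ends; all of them are computed here along the path that takes the exo approach, form pairings other than those of a cyclopentadiene, a furan, butadiene or a 1-substituted open-chain diene with an aliphatic aldehyde, and have 7 to 10 non-hydrogen atoms in all. At ωB97M-V/def2-TZVP//B3LYP-D3(BJ)/def2-SVP in the gas phase, all energies are electronic; a barrier counts from the separated molecules. Eight of ten barriers of the card lie between 19.9 kcal/mol and 29.4 kcal/mol; the median is 22.3 kcal/mol. How far such an estimate carries, the members show: left out in turn and given the median of the others, they are missed by 2.8 kcal/mol on the mean; for 52% of them the estimate lies within two kcal/mol. The card's estimate for this reaction, made without it, comes to 22.3 kcal/mol. The calculation gives a barrier of 28.7 kcal/mol. This barrier lies inside the span in which eight of ten of the card's barriers lie. The estimate came out 6.4 kcal/mol too low, a miss larger than the card's mean error of 2.8 kcal/mol. At the saddle point, C4-C1 measures 1.74 Å to 2.08 Å in eight of ten of the card's reactions, 1.95 Å by the card's estimate and 2.07 Å in the calculation; C7-O2 measures 2.00 Å to 2.30 Å in eight of ten of the card's reactions, 2.19 Å by the card's estimate and 2.00 Å in the calculation. The saddle point is central, judged by how far the bond changes have come.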